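Picture yourself with nothing but two drawings, `C/C(N)=C(\C)CC(=O)O` on the left and `CC(N)(O)C1(C)CC1=O` on the right. The forecaster thought at once of a hydroxyl group that would have to wander from one carbon to another while a small ring closes. Let us read the drawings ourselves, and then return to that line of thought.

Here is the labelled reaction: `C/[C:3](N)=[C:8](\C)C[C:5](=O)[OH:4]>>C[C:3](N)([OH:4])[C:8]1(C)C[C:5]1=O`. What has to happen? C5-C8 forms, and that closes a ring of three carbon atoms which carries the keto group. C3-O4 forms as well. C5-O4 breaks, so the hydroxyl group leaves the carboxyl carbon and ends on the carbon that bears the amino group. The double bond C3-C8 drops to a single bond. The four reacting atoms, C3, C8, C5 and O4, form a ring of four atoms at the transition state.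

Now the forecast. The forecaster reasoned that the amino group on C3 would make C8 the nucleophilic end of the double bond, so that C8 could push electron density toward C5. That was, in the forecaster's view, the only helpful feature. The forecaster argued that a hydroxyl group should leave a carboxyl carbon poorly when nothing protonates it. It reasoned that the four-centred arrangement would be awkward, and that the small cyclic ketone would give up the conjugation of the acid. The forecaster concluded that the product should lie above the reactant. From this it expected a transition state that would look like the product, with the ring all but closed and the bond from C5 to O4 largely gone. The forecaster expected a very high barrier on these grounds. It guessed a still rather long C5-C8 contact and a strongly stretched C5-O4 bond.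

What does the calculation give? Start with geometry. The saddle point shows lengths of 1.56 Å for C5-C8 and 1.96 Å for C3-O4 and 1.71 Å for C5-O4 at the transition state. For reference, the calculation gives C5-O4 measuring 1.36 Å at the reactant end of the path, and the new ring bond ends as C5-C8 measuring 1.48 Å at the product end of the path.

How far has each bond come? A word on terms: by bond order is meant the Wiberg bond order in the IAO basis, by charge the IAO charge. On that scale, C5-C8 has covered 81% of the way to its product bond order at the transition state, while C5-O4 has covered 51% of the way to its product bond order. For the third bond, C3-O4 has covered 39% of the way to its product bond order. As for the sequence, along the path C5-C8 changes before C3-O4, and along the path C5-C8 changes before C5-O4. Is there a stop on the way? According to the calculation, the path has a single stage. Averaged, the three forming and breaking bonds have made 57% of their change in bond order on average at the transition state.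

Where does the charge sit? The calculation puts 0.11 e on C3 at the reactant end of the path and 0.32 e on C3 at the transition state. The oxygen carries -0.48 e on O4 at the reactant end of the path and -0.58 e on O4 at the transition state.

Now you need energies, and with them a convention: unless something else is named, an energy here is an electronic energy at B3LYP-D3(BJ)/def2-SVP in the gas phase, and a barrier is counted from the minimum at the reactant end of the path. The calculation finds a reaction energy of 43.3 kcal/mol in electronic energy between the minima at the two ends of the path at B3LYP-D3(BJ)/def2-SVP in the gas phase. How high is the climb? According to the calculation, on this one geometry the barrier in electronic energy above the minimum at the reactant end of the path in the gas phase comes to 77.5 kcal/mol at M06-2X/def2-TZVP, 75.0 kcal/mol at ωB97M-V/def2-TZVP and 75.5 kcal/mol at B3LYP-D3(BJ)/def2-SVP.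

That leaves the guesses, one at a time. On the ring-closing bond: the blind forecast of 1.95 Å for C5-C8 at the transition state came out 0.39 Å too long. On the bond that the hydroxyl group gives up: the forecast of 1.90 Å for C5-O4 came out 0.19 Å too long. On the character of the saddle point: the blind forecast that the transition state would be late does not hold: the transition state is central. On the height: the blind forecast of 62.0 kcal/mol for the barrier in electronic energy above the minimum at the reactant end of the path at B3LYP-D3(BJ)/def2-SVP in the gas phase came out 13.5 kcal/mol too low.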